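Which groups sit on the reacting atoms can be read off the reaction as drawn: `CC(=O)[N-:6]/[N+:8](C)=[N:9]/C(F)(F)F.CS[C:2]#[CH:4]>>CS[C:2]1=[CH:4][N:9](C(F)(F)F)[N:8](C)[N:6]1C(C)=O`. As drawn, from left to right, this step is a 1,3-dipolar cycloaddition of an azimine to an alkyne.

What does the azimine carry? Its three reacting nitrogens form a chain: N6, N8, N9. N6 bears the formal negative charge and an acetyl group, whose carbonyl carbon is bonded directly to it. N8, in the middle of the chain, bears the formal positive charge and a methyl group. N9, at the other end, bears a trifluoromethyl group and is joined to N8 by a double bond.

What does the alkyne carry? C2 bears a sulfur atom, and that sulfur bears a methyl group. C4 bears one hydrogen. A triple bond joins the two carbons.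

Which end meets which? The labels pair N9 with C4 and N6 with C2. The nitrogen with the trifluoromethyl group meets the carbon with the hydrogen, and the nitrogen with the acetyl group meets the carbon with the sulfur.

Which bonds change? Two bonds form: N9-C4 and N6-C2. N9-N8 drops to a single bond. C4-C2 is triple in the alkyne and double in the product. N6-N8 is drawn as a single bond on both sides. At the saddle point, the reacting atoms form a ring of five atoms.

What is new in the product? It holds a ring of five atoms, three adjacent nitrogens and two carbons, and it bears no formal charges.

Geometries from B3LYP-D3(BJ)/def2-SVP; on them electronic energies in the gas phase, barriers from the separated molecules. The barrier of this step: 6.7 kcal/mol at B3LYP-D3(BJ)/def2-SVP; 11.8 kcal/mol at B3LYP-D3(BJ)/def2-TZVP; the move, +5.1 kcal/mol. The 255 steps of its class computed alike show +5.2 kcal/mol in the median for that change, eight of ten between +3.7 kcal/mol and +6.3 kcal/mol: this step lies inside that span. The barrier at B3LYP-D3(BJ)/def2-SVP with the class's median added came within 1.5 kcal/mol of the barrier at B3LYP-D3(BJ)/def2-TZVP in eight of ten or more of these steps: allow for as much on a next step of the class. Held against this step: the sum, 11.9 kcal/mol, lies 0.1 kcal/mol from the barrier at B3LYP-D3(BJ)/def2-TZVP, 11.8 kcal/mol: inside the allowance.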